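`C1O[CH:6]=[N:7][C@H:3]1[CH3:4]`

Two bonds have to be dealt with: C4-C6 forms and C4-C3 breaks. That is read straight off the structures. The reactant `C1O[CH:6]=[N:7][C@H:3]1[CH3:4]` is a five-membered ring in which the methyl carbon C4 hangs on C3, and C3 is joined to N7, which carries a double bond to C6. In the product `C1O[C@@H:6]([CH3:4])[N:7]=[CH:3]1` the same methyl group stands on C6, and the double bond now joins N7 and C3. C3-N7 rises to a double bond. C6-N7 drops to a single bond. The methyl carbon travels across the nitrogen from one ring carbon to the other, so the reacting atoms C4, C3, N7 and C6 close a ring of four.

What has to be known before anything is claimed about such a shift? Where on the path does the transition state lie? How far has each of the two bonds to C4 come at that point? How high is the climb? And where do the atoms stand near the two ends of the stretch?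

A word on terms is needed, and by bond order is meant the Wiberg bond order in the IAO basis, by charge the IAO charge. An energy scale is needed as well: what follows is electronic energy at B3LYP-D3(BJ)/def2-SVP in the gas phase wherever nothing else is named, with each barrier counted from the minimum at the reactant end of the path.

Start near the reactant end and look at the methyl carbon and its two ring partners. The calculation gives a point where, 23% into the stretch of the path in which the bonds change, the electronic energy at B3LYP-D3(BJ)/def2-SVP in the gas phase stands at 75.4 kcal/mol above the minimum at the reactant end of the path; C4-C6 is 2.53 Å long (bond order 0.03), C4-C3 is 2.12 Å long (0.87).

The next thing to ask is where the top of the path stands. According to the calculation, the transition state lies at 54% of the stretch of the path in which the bonds change. A sceptic then asks how that position looks when it is read from the bonds themselves, and the calculation finds that, judged by how far the bond changes have come, the transition state is central.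

Now the two bonds to C4, taken one at a time. For the old bond, the calculation gives that C4-C3 reaches half of its change at 49% of the stretch of the path in which the bonds change. For the new bond, it gives that C4-C6 reaches half of its change at 59% of that stretch. Which of them has come further at the top? By the computed bond orders, C4-C3 is further along than C4-C6 at the transition state. Is there any pause on the way? The calculation finds that along the path the bonds change in one stage.

How high is the climb, then? The path's own top corresponds to a barrier of 119.8 kcal/mol in electronic energy above the minimum at the reactant end of the path at B3LYP-D3(BJ)/def2-SVP in the gas phase. Does a second method on the same geometries tell something else? It gives a barrier of 119.9 kcal/mol in electronic energy above the minimum at the reactant end of the path at ωB97M-V/def2-TZVP//B3LYP-D3(BJ)/def2-SVP in the gas phase.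

What remains is the product end, where the question is again how the methyl carbon stands between C6 and C3. In the calculation, 98% into the stretch of the path in which the bonds change, the electronic energy at B3LYP-D3(BJ)/def2-SVP in the gas phase stands at 58.2 kcal/mol above the minimum at the reactant end of the path; C4-C6 is 1.88 Å long (bond order 0.90), C4-C3 is 2.60 Å long (0.03).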